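I start at the reactant end of the path. Two partners, and neither new bond exists yet. The reaction as drawn is `[CH:7]#[N+:8][CH2-:2].COC(=O)C[C:9](C)=[CH2:3]>>COC(=O)C[C@:9]1(C)[CH2:2][N:8]=[CH:7][CH2:3]1`. As drawn, from left to right, this step is a 1,3-dipolar cycloaddition of a nitrile ylide to an alkene.

One partner is `[CH:7]#[N+:8][CH2-:2]`. It is a chain of three heavy atoms. C7 carries one hydrogen and is triple-bonded to N8. N8 carries the formal positive charge. C2 is a methylene end on N8 and carries the formal negative charge. So C7 and C2 are the two ends of the chain.

The other partner is `[CH2:3]=[C:9](C)CC(=O)OC`. C9 and C3 share the double bond. C3 is a methylene end. C9 carries a methyl group and a methylene that leads to the ester group.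

The drawn product is `COC(=O)C[C@@:9]1(C)[CH2:3][CH:7]=[N:8][CH2:2]1`. Two bonds form, C7-C3 and C2-C9. C3-C9 drops to a single bond. The product holds a five-membered ring. Inside it N8 and C7 share a double bond. C9 stays bonded to the methyl group and to the chain with the ester group. So each end of the chain finds one end of the double bond: C7 takes C3 and C2 takes C9. I commit to that reading of the drawing.

Two conventions come now. Here the level is B3LYP-D3(BJ)/def2-SVP in the gas phase, energies are told in electronic energy and a barrier is measured from the complex of the two partners, save where something else is named. The bond orders are of Wiberg's kind, in the IAO basis and the charges are IAO charges.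

I walk the path now, from the reactant end toward the product end. Where does the transition state lie? The transition state is reached at 34% of the stretch of the path in which the bonds change. The atoms to watch there are C3 with C7, and C2 with C9. At 34% of the stretch of the path in which the bonds change, the electronic energy at B3LYP-D3(BJ)/def2-SVP in the gas phase is 11.5 kcal/mol above the complex of the two partners, with C7-C3 at 2.39 Å (bond order 0.26), C2-C9 at 2.48 Å (0.23).

How high is the barrier? The calculation gives an 11.5 kcal/mol barrier at B3LYP-D3(BJ)/def2-SVP in the gas phase, in electronic energy, above the complex of the two partners, and beside it stands a 13.4 kcal/mol barrier at ωB97M-V/def2-TZVP//B3LYP-D3(BJ)/def2-SVP in the gas phase, in electronic energy, above the complex of the two partners.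

How far have the two forming bonds come at the transition state? The two forming bonds have made 25% of their change in bond order at the transition state, on average: by that measure (under 40% early, over 60% late) it is early; where it lies on the way, in per cent of the stretch, is another measure. Along the path the bonds change in one stage.

I move on along the path, past the transition state. The atoms to watch are the same four: C3, C7, C2 and C9. At 74% of the stretch of the path in which the bonds change, the electronic energy at B3LYP-D3(BJ)/def2-SVP in the gas phase is 17.5 kcal/mol below the complex of the two partners, with C7-C3 at 1.92 Å (bond order 0.81), C2-C9 at 2.04 Å (0.75). The path goes on beyond the point at 74% of that stretch: the energy there is still 47.1 kcal/mol above the minimum at the product end of the path. The step as a whole comes to a -64.6 kcal/mol reaction energy at B3LYP-D3(BJ)/def2-SVP in the gas phase, in electronic energy, between the minima at the two ends of the path. With the geometries unchanged, a better level, ωB97M-V/def2-TZVP, gives this step a reaction energy of -71.7 kcal/mol.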